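How high is the barrier of this step, when one saddle point can be quoted as so many different numbers?

Begin with the drawing, and here is the step: `CC(C)(C)[S:7][O:9][CH2:1][C:8]#[C:6]C(F)F>>CC(C)(C)[S@@:7](=[O:9])[C:6](C(F)F)=[C:8]=[CH2:1]`. S7 carries a tert-butyl group and is bonded to O9. O9 sits on the methylene carbon C1, and C1 is joined to the alkyne carbon C8. The other alkyne carbon, C6, bears the difluoromethyl group.

The step drawn here, read from left to right, is a [2,3]-sigmatropic rearrangement of a propargylic sulfenate to an allenyl sulfoxide.

As drawn, C6-S7 forms and C1-O9 breaks. C8-C1 rises to a double bond, C6-C8 drops from a triple to a double bond, and O9-S7 gains double-bond character. S7, O9, C1, C8 and C6 make up a ring of five atoms at the transition state.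

From the structures one would expect the sulfur lone pair to be well placed to engage the alkyne end. The forecaster reasoned that entry into the transition state would cost chiefly the bending of the linear alkyne. The forecaster argued that the difluoromethyl group would make C6 more electrophilic toward sulfur and would ease the barrier. For the overall step, the forecaster expected the fragile sulfur-oxygen single bond to give way to a much stronger sulfoxide bond and a new carbon-sulfur bond. It reasoned that turning the alkyne into an allene would cost some energy. The forecaster concluded that the net change should be clearly downhill.

To answer with a number, fix the convention: here the level is ωB97M-V/def2-TZVP//B3LYP-D3(BJ)/def2-SVP in the gas phase, energies are told in electronic energy and a barrier is measured from the reactant at its lowest located minimum, save where something else is named. The calculation finds a 13.1 kcal/mol barrier in electronic energy above the reactant at its lowest located minimum at ωB97M-V/def2-TZVP//B3LYP-D3(BJ)/def2-SVP in the gas phase. The blind forecast of 16.0 kcal/mol for the barrier in electronic energy above the reactant at its lowest located minimum at ωB97M-V/def2-TZVP//B3LYP-D3(BJ)/def2-SVP in the gas phase lies 2.9 kcal/mol over the calculated value.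

Now go from one kind of energy to the next. The first correction brings a 12.1 kcal/mol barrier in electronic energy with zero-point energy above the reactant at its lowest located minimum at ωB97M-V/def2-TZVP//B3LYP-D3(BJ)/def2-SVP in the gas phase. The enthalpy of activation is the enthalpy of the saddle point minus that of the reactant, which adds zero-point and thermal energy to the electronic energy. The step then shows an 11.5 kcal/mol barrier in enthalpy above the reactant at its lowest located minimum at ωB97M-V/def2-TZVP//B3LYP-D3(BJ)/def2-SVP in the gas phase. The next kind of energy gives a 15.1 kcal/mol barrier in free energy (harmonic, 1 atm) above the reactant at its lowest located minimum at ωB97M-V/def2-TZVP//B3LYP-D3(BJ)/def2-SVP in the gas phase. Its partner at the other standard state is a 15.1 kcal/mol barrier in free energy (harmonic, 1 M) above the reactant at its lowest located minimum at ωB97M-V/def2-TZVP//B3LYP-D3(BJ)/def2-SVP in the gas phase. Treating the low modes differently gives a 13.6 kcal/mol barrier in free energy (low modes after Grimme, 1 atm) above the reactant at its lowest located minimum at ωB97M-V/def2-TZVP//B3LYP-D3(BJ)/def2-SVP in the gas phase, and its partner is a 13.6 kcal/mol barrier in free energy (low modes after Grimme, 1 M) above the reactant at its lowest located minimum at ωB97M-V/def2-TZVP//B3LYP-D3(BJ)/def2-SVP in the gas phase.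

Next, hold the structures still and change the method. Keeping the structures of the saddle point and of the minima on both sides as B3LYP-D3(BJ)/def2-SVP gave them, the barrier in electronic energy above the reactant at its lowest located minimum in the gas phase is 14.6 kcal/mol at B3LYP-D3(BJ)/def2-SVP, 10.4 kcal/mol at B3LYP-D3(BJ)/def2-TZVP, 13.7 kcal/mol at ωB97X-D/def2-TZVP and 13.1 kcal/mol at ωB97M-V/def2-TZVP. With B3LYP-D3(BJ)/def2-SVP as the reference, B3LYP-D3(BJ)/def2-TZVP//B3LYP-D3(BJ)/def2-SVP gives a barrier, counted from the reactant at its lowest located minimum, that is 4.2 kcal/mol lower, in electronic energy in the gas phase. In the other comparison, with B3LYP-D3(BJ)/def2-SVP as the reference, ωB97X-D/def2-TZVP//B3LYP-D3(BJ)/def2-SVP moves the barrier, counted from the reactant at its lowest located minimum, by no more than 0.9 kcal/mol, in electronic energy in the gas phase: the two values count as about the same.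

Continuum solvent comes last. For one solvent, the barrier, counted from the reactant at its lowest located minimum, moves by 0.1 kcal/mol on the way from the gas phase into a conductor-like polarizable continuum model of acetonitrile, at B3LYP-D3(BJ)/def2-SVP, in electronic energy: the two values count as about the same, and the barrier, counted from the reactant at its lowest located minimum, moves by 0.1 kcal/mol on the way from the gas phase into the SMD (solvation model based on density) continuum model of acetonitrile, at B3LYP-D3(BJ)/def2-SVP, in electronic energy: the two values count as about the same. For the other, the barrier, counted from the reactant at its lowest located minimum, moves by 0.0 kcal/mol on the way from the gas phase into a conductor-like polarizable continuum model of toluene, at B3LYP-D3(BJ)/def2-SVP, in electronic energy: the two values count as about the same, and the barrier, counted from the reactant at its lowest located minimum, moves by 0.3 kcal/mol on the way from the gas phase into the SMD (solvation model based on density) continuum model of toluene, at B3LYP-D3(BJ)/def2-SVP, in electronic energy: the two values count as about the same.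

That leaves where the step leads. The step ends on a reaction energy that comes to -5.9 kcal/mol in electronic energy between the minima at the two ends of the path at ωB97M-V/def2-TZVP//B3LYP-D3(BJ)/def2-SVP in the gas phase. The same path shows a reaction energy that comes to 0.8 kcal/mol in electronic energy between the minima at the two ends of the path at B3LYP-D3(BJ)/def2-SVP in the gas phase. The two species show a reaction energy that comes to -7.0 kcal/mol in electronic energy between the reactant and the product, each at its lowest located minimum at ωB97M-V/def2-TZVP//B3LYP-D3(BJ)/def2-SVP in the gas phase. The blind forecast of -21.0 kcal/mol for the reaction energy in electronic energy between the reactant and the product, each at its lowest located minimum at ωB97M-V/def2-TZVP//B3LYP-D3(BJ)/def2-SVP in the gas phase lies 14.0 kcal/mol under the calculated value.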